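Study notes, one radical step, reading the drawing: `Nc1ncc(cn1)-c1ccc(C[C:4](c2nc3c(ccc(C#N)c3)n2Cc2c(Cl)cccc2)=[CH2:2])cc1.C1[CH:5]CCCC1>>c1cc(C#N)cc2nc([C:4](Cc3ccc(-c4cnc(N)nc4)cc3)[CH2:2][CH:5]3CCCCC3)n(Cc3c(Cl)cccc3)c21`

The substrate's alkene has two different carbons. C2 is the methylene end and carries only its two hydrogens. C4 carries both substituents. One is a fused ring system attached through the carbon between its two nitrogens, with a cyano group on the benzo ring and a chlorobenzyl group on one nitrogen. The other is a benzylic methylene leading to a phenylene ring, which bears an aminopyrimidine. The partner is the cyclohexyl radical, a ring of six carbons. C5 is its radical centre, with one hydrogen and two ring neighbours.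

In kind, the step is an attack of a carbon radical at the unsubstituted end of a vinyl arene.

What has to change? C2-C5 forms, C2-C4 becomes single, and the drawing shows nothing breaking. In the product, C4 is the radical carbon, still bearing both of its substituents, and C5 is bonded to C2.

Open questions for myself: how long are C2-C5 and C2-C4 in the transition state, how high does the barrier lie, and where does the energy finish?

The optimised structure shows C2-C5 at 2.31 Å at the saddle point and a C2-C4 distance of 1.35 Å in the transition structure. For reference, there is a C2-C4 distance of 1.33 Å at the path's start, against a C2-C4 distance of 1.49 Å at the product end. The new bond comes in with C2-C5 at 1.54 Å at the end of the path.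

Now the energies. A note for later: the measure is gas-phase electronic energy, from the two partners' complex. Both geometries and energies rest on OrbMol v2, which is a neural network potential.

How high is the climb? The calculation returns a 7.2 kcal/mol barrier. And where does the step finish? Computed for the whole step, there is a reaction energy of -28.5 kcal/mol from the first minimum to the last. Only one starting arrangement and conformer of the partners was followed. The potential was fitted to ωB97M-V in def2-TZVPD.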